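To break in `c1cc([C:7]2=[CH:6][CH2:2][S:8][CH:9]=[CH:5]2)co1>>c1cc(/[C:7](=[CH:5]/[CH:9]=[S:8])[CH:6]=[CH2:2])co1`: S8-C2, and no pair of atoms gets a new link.

As drawn, from left to right, this step is a six-electron ring opening of a 2H-thiopyran, in which the bond from sulfur to the saturated ring carbon breaks, to an open-chain thiocarbonyl compound with a cis middle double bond.

Reactant first. Its ring has six atoms, in the order S8, C2, C6, C7, C5, C9, and back to S8. C2 is the methylene carbon: two hydrogens, bonded to S8 and C6. C6-C7 and C5-C9 are the ring double bonds, joined through the single bond C7-C5, and C9 is the vinylic carbon on sulfur. C6, C5 and C9 carry one hydrogen each. C7 is the only substituted ring carbon, and its substituent is a furan ring bound through a beta carbon.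

Now what's new in the product. S8-C9 rises to a double bond, so S8 is a terminal thiocarbonyl sulfur and C9 a thioaldehyde carbon with one hydrogen. C2-C6 rises to a double bond, so C2 is a methylene end. C7-C5 rises to a double bond, with the furan ring on C7. C6-C7 drops to a single bond. C5-C9 drops to a single bond.

The geometries come from B3LYP-D3(BJ)/def2-SVP; the barriers, electronic energies in the gas phase, count from the reactant at its lowest located minimum.

From M06-2X/def2-TZVP to ωB97M-V/def2-TZVP this step's barrier goes from 29.5 kcal/mol to 30.6 kcal/mol: by +1.1 kcal/mol.

That move has a median of +1.2 kcal/mol in its class (290 steps computed alike) and runs from +0.8 kcal/mol to +1.4 kcal/mol in eight of ten: this step lies inside that span.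

On a next step computed alike the M06-2X/def2-TZVP barrier and the class's median together estimate the barrier that ωB97M-V/def2-TZVP would give, allowance 0.4 kcal/mol: of the steps counted, eight of ten or more bear that out.

Taken as it is, this step's barrier at M06-2X/def2-TZVP misses the one at ωB97M-V/def2-TZVP by 1.1 kcal/mol; with the median added it reads 30.7 kcal/mol and misses by 0.1 kcal/mol: within the allowance.

This step is itself among the 290 steps counted.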